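`C[C@@H:4]1[CH:5]=[C:6](c2ccc(Br)cc2)[CH2:7][C:2]1=[O:3]>>C/[CH:4]=[CH:5]/[C:6](c1ccc(Br)cc1)=[CH2:7].[C-:2]#[O+:3]`

`C[C@@H:4]1[CH:5]=[C:6](C(F)(F)F)[CH2:7][C:2]1=[O:3]>>C/[CH:4]=[CH:5]/[C:6](C(F)(F)F)=[CH2:7].[C-:2]#[O+:3]`

Read from left to right, both reactions drawn here are of one class: each is a cheletropic loss of carbon monoxide from a cyclic ketone to a diene.

In the 4-bromophenyl member and the trifluoromethyl member alike, the reactant is a five-membered ring built from C2, C4, C5, C6 and C7. C2 is the ketone carbon, doubly bonded to O3. C4 carries a methyl group and one hydrogen and is drawn as a stereocentre; C5 and C6 share the ring's double bond; C7 is a methylene carbon lying between C6 and C2. In both reactions C4-C2 and C7-C2 break, and no new pair of atoms becomes bonded. C4-C5 rises to a double bond, C6-C7 rises to a double bond, C2-O3 rises to a triple bond, and C5-C6 drops to a single bond. The products are carbon monoxide, made up of C2 and O3, and an open-chain diene with the methyl group on C4 and C7 as its methylene end. The one group that is changed stands on C6: the 4-bromophenyl group in the 4-bromophenyl member, the trifluoromethyl group in the trifluoromethyl member. C6 loses no bond to a neighbour, and it is bonded directly to C7, an atom that loses its bond to C2.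

Gaps of 1.0 kcal/mol or less are left uncalled; each structure is the one optimised at B3LYP-D3(BJ)/def2-SVP, whatever the level of its energy; both members' barriers are counted from the reactant at its lowest located minimum; the numbers compared are electronic energies in the gas phase.

For the 4-bromophenyl member the barrier at B3LYP-D3(BJ)/def2-SVP is 52.9 kcal/mol, for the trifluoromethyl member it is 51.5 kcal/mol: the trifluoromethyl member has the lower one, by 1.4 kcal/mol.

At ωB97M-V/def2-TZVP, the 4-bromophenyl member has a barrier of 54.8 kcal/mol and the trifluoromethyl member one of 54.0 kcal/mol, a gap of 0.8 kcal/mol: too close to call.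

Going from B3LYP-D3(BJ)/def2-SVP to ωB97M-V/def2-TZVP, the barrier of the 4-bromophenyl member moves by +1.9 kcal/mol, that of the trifluoromethyl member by +2.5 kcal/mol; with its sign, as the trifluoromethyl member's barrier less the 4-bromophenyl member's, the gap reads -1.4 kcal/mol and then -0.8 kcal/mol: a move of 0.6 kcal/mol.

Taking the counted pairs of the class together, 320 pairs of 264 reactions, a barrier's move has a median size of 2.5 kcal/mol, a gap's move one of 0.4 kcal/mol, and eight of ten gaps move by no more than 0.8 kcal/mol; among the 131 pairs with a called gap at B3LYP-D3(BJ)/def2-SVP the order is the same at ωB97M-V/def2-TZVP for 107, the other way round for none and too close to call for 24; the count holds this pair too.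

Should a further pair of this class come up, the gap at B3LYP-D3(BJ)/def2-SVP stands for the gap at ωB97M-V/def2-TZVP, give or take 0.8 kcal/mol in eight cases of ten; the barriers themselves move at least twice as far: 2.5 kcal/mol in the median against 0.4 kcal/mol; what is counted is how the change of level carries through a pair, not the error of either level.

The gap of this pair moves by 0.6 kcal/mol, which lies within the 0.8 kcal/mol of eight in ten; the trifluoromethyl member has the lower barrier at B3LYP-D3(BJ)/def2-SVP; at ωB97M-V/def2-TZVP the two are too close to call.

How often such an estimate holds was counted on some computed cases of the class; for further cases it may hold less often.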